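Notes to self. Ring first, with the reaction as drawn: `COC(=O)[N-:4]/[N+:3](C)=[N:2]/C.c1cc([C:6]#[CH:7])co1>>COC(=O)[N:4]1[N:3](C)[N:2](C)[C:6](c2ccoc2)=[CH:7]1`. At the saddle point the reacting atoms N2, N3, N4, C7 and C6 form a ring of five atoms.

Reading the left side: the first molecule is a chain of three nitrogens. N3 carries the formal positive charge and a methyl group, N4 carries the formal negative charge and a methoxycarbonyl group, and N2 carries a methyl group. The second molecule is a terminal alkyne: C6 bears the furan ring and C7 bears a hydrogen. The ends of the nitrogen chain are N2 and N4, and the ends of the triple bond are C6 and C7. Two bonds form, N2-C6 and N4-C7. N2-N3 is drawn double on the left and drops to a single bond in the product. C6-C7 is drawn triple on the left and double on the right.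

As drawn, from left to right, this step is a 1,3-dipolar cycloaddition of an azimine to an alkyne.

The saddle point and the minima on both sides were optimised at B3LYP-D3(BJ)/def2-SVP, and every other level in these notes is a single point on those geometries. What do I want from this step? How high is the barrier at each level, what is the reaction energy at each, and how far does each other barrier lie from the one at the geometry's own level? The level is B3LYP-D3(BJ)/def2-SVP in the gas phase and the energies are given in electronic energy, unless something else is named; a barrier is counted from the separated molecules.

For the barrier, the calculation gives a barrier of 6.2 kcal/mol in electronic energy above the separated molecules at B3LYP-D3(BJ)/def2-SVP in the gas phase. A single point with the other basis set brings a barrier of 5.7 kcal/mol in electronic energy above the separated molecules at B3LYP-D3(BJ)/6-31G(d)//B3LYP-D3(BJ)/def2-SVP in the gas phase. A further single point supplies a barrier of 12.5 kcal/mol in electronic energy above the separated molecules at M06-2X/def2-TZVP//B3LYP-D3(BJ)/def2-SVP in the gas phase. The remaining single point supplies a barrier of 14.0 kcal/mol in electronic energy above the separated molecules at ωB97X-D/def2-TZVP//B3LYP-D3(BJ)/def2-SVP in the gas phase.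

Now the reaction energies, in the same order of levels. The geometry's own level yields a reaction energy in electronic energy between the separate, relaxed molecules of the two sides at B3LYP-D3(BJ)/def2-SVP in the gas phase that comes to -66.0 kcal/mol. The other basis set yields a reaction energy in electronic energy between the separate, relaxed molecules of the two sides at B3LYP-D3(BJ)/6-31G(d)//B3LYP-D3(BJ)/def2-SVP in the gas phase that comes to -64.9 kcal/mol. The third level has a reaction energy in electronic energy between the separate, relaxed molecules of the two sides at M06-2X/def2-TZVP//B3LYP-D3(BJ)/def2-SVP in the gas phase that comes to -62.5 kcal/mol. The fourth has a reaction energy in electronic energy between the separate, relaxed molecules of the two sides at ωB97X-D/def2-TZVP//B3LYP-D3(BJ)/def2-SVP in the gas phase that comes to -63.1 kcal/mol.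

Next the shifts of the barrier, again in that order, starting with the change of basis set. In electronic energy in the gas phase, the change from B3LYP-D3(BJ)/def2-SVP to B3LYP-D3(BJ)/6-31G(d)//B3LYP-D3(BJ)/def2-SVP moves the barrier, counted from the separated molecules, by 0.5 kcal/mol, which counts as about the same. Then the two remaining levels, one at a time. In electronic energy in the gas phase, the change from B3LYP-D3(BJ)/def2-SVP to M06-2X/def2-TZVP//B3LYP-D3(BJ)/def2-SVP raises the barrier, counted from the separated molecules, by 6.3 kcal/mol. In electronic energy in the gas phase, the change from B3LYP-D3(BJ)/def2-SVP to ωB97X-D/def2-TZVP//B3LYP-D3(BJ)/def2-SVP raises the barrier, counted from the separated molecules, by 7.8 kcal/mol.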